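Two molecules stand on the left of the drawing, and what sits at their reacting atoms can be read straight off it: `[CH3:1][OH:7].COC/[N:5]=[CH:3]/c1ccccc1>>[CH2:1]=[O:7].COC[NH:5][CH2:3]c1ccccc1`. As drawn, from left to right, this step is an uncatalysed transfer of two hydrogens from an alcohol to an imine.

The alcohol is methanol, `[CH3:1][OH:7]`. Its carbon C1 carries three hydrogens and the oxygen O7, and O7 carries one hydrogen, H7. Of the three hydrogens on C1, the one named H1 takes part in the reaction; the other two stay on C1.

The imine, `COC/[N:5]=[CH:3]/c1ccccc1`, has its double bond between C3 and N5. C3 bears a phenyl ring and one hydrogen of its own. The ring of six carbons stays as drawn on both sides of the arrow. N5 bears a methoxymethyl group: a methylene carbon joined to N5, and on that carbon an ether oxygen carrying a methyl group. This ether oxygen stands two bonds from N5, carries no label and keeps all its bonds.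

Four bonds to hydrogen change. On the oxygen side, O7-H7 breaks and H7-N5 forms. On the carbon side, H1-C1 breaks and H1-C3 forms. The hydroxyl hydrogen of methanol thus ends up on the imine nitrogen, and the hydrogen from the methanol carbon ends up on the imine carbon. In the same step, C1-O7 rises to a double bond and C3-N5 drops to a single bond.

New on the right are formaldehyde, with its carbon-oxygen double bond, and a secondary amine in which N5 now bears the former H7 and C3 now bears the former H1 beside its own hydrogen.

Electronic energies in the gas phase, barriers from the separated molecules; both levels on geometries from B3LYP-D3(BJ)/def2-SVP. This step's barrier is 20.5 kcal/mol at B3LYP-D3(BJ)/def2-SVP and 30.7 kcal/mol at ωB97M-V/def2-TZVP: it moves by +10.2 kcal/mol. Over 76 steps of the class, computed alike, that change has a median of +10.8 kcal/mol; its middle eight tenths run from +10.2 kcal/mol to +12.0 kcal/mol: this step lies at the lower edge of that span. What to allow for on a next step of this class computed alike: 1.2 kcal/mol around the barrier at B3LYP-D3(BJ)/def2-SVP with the class's median added, as in eight of ten or more of these steps. For this step the sum is 31.3 kcal/mol and the barrier at ωB97M-V/def2-TZVP 30.7 kcal/mol: 0.6 kcal/mol apart, within the allowance; with nothing added the two barriers lie 10.2 kcal/mol apart; this step is one of the 76 steps counted.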